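How high is the pass that one hydrogen has to cross in this molecule? Let us put the step on the board: `Cc1ccc(/[C:3](=[CH:1]/[CH-:8][N+:10]#[C:9]C)[CH3:4])cc1>>Cc1ccc([C:3](/[CH:1]=[CH:8]\[N:10]=[CH:9]\C)=[CH2:4])cc1`.

As drawn, from left to right, this step is a [1,6] shift of hydrogen from a methyl group, cis to the dipole on the far carbon of the vinyl group, to the nitrile carbon of a C-vinyl nitrile ylide, giving a 2-azatriene.

Let us read the reactant along its chain. C3 carries the aryl ring, which has a methyl group of its own, and the methyl carbon C4, and it is doubly bonded to C1. C1 is joined to C8, which bears the formal negative charge. C8 is joined to N10, which bears the formal positive charge. N10 is triply bonded to C9, and C9 carries a further methyl group. Two bonds are at stake: H4-C4 breaks and H4-C9 forms. The rest of the chain has to reorganise around them: C4-C3 rises to a double bond, C1-C8 rises to a double bond, C3-C1 drops to a single bond, and the formal charges disappear, leaving N10 doubly bonded to C9.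

Three things are open. How stretched are the two bonds at the saddle point? Which of them has come further? What charge does the travelling hydrogen carry?

The saddle point has a single imaginary frequency of 998i cm-1 and 1.44 Å for H4-C9 and 1.29 Å for H4-C4 at the transition state. Against these stand H4-C4 measuring 1.10 Å at the reactant end of the path and H4-C9 measuring 1.11 Å at the product end of the path.

A word on terms: by bond order is meant the Wiberg bond order in the IAO basis, by charge the IAO charge, at B3LYP-D3(BJ)/def2-SVP. H4-C9 has covered 41% of the way to its product bond order at the transition state, and H4-C4 has covered 43% of the way to its product bond order. H4-C4 and H4-C9 are about equally far along at the transition state.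

Where does that put the saddle point between reactant and product? On average the two forming and breaking bonds stand at 42% of their change in bond order at the transition state, and the saddle point is central. Along the path the bonds change in one stage.

As for the hydrogen, the calculation has H4 with a charge of 0.13 e at the reactant end of the path and H4 with a charge of 0.12 e at the transition state.

Now the height of the pass. Here the level is ωB97M-V/def2-TZVP//B3LYP-D3(BJ)/def2-SVP in the gas phase, energies are told in free energy (low modes after Grimme, 1 M) and a barrier is measured from the reactant at its lowest located minimum, save where something else is named. The calculation gives a barrier of 13.2 kcal/mol in free energy (low modes after Grimme, 1 M) above the reactant at its lowest located minimum at ωB97M-V/def2-TZVP//B3LYP-D3(BJ)/def2-SVP in the gas phase.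

And where does the step end? The path closes, in the calculation, with a -23.7 kcal/mol reaction energy in free energy (low modes after Grimme, 1 M) between the reactant and the product, each at its lowest located minimum at ωB97M-V/def2-TZVP//B3LYP-D3(BJ)/def2-SVP in the gas phase.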